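The bonds to be made in `Cl[C:6]1=[CH:1]C[CH:3]=[CH:9]1.CC/[CH:7]=[N:2]/C>>CC[C@H:7]1[C@H:1]2C[C@H:3]([CH:9]=[C:6]2Cl)[N:2]1C`, the ethyl member of a series of four, are C1-C7 and C3-N2. No bond is drawn as breaking outright. Beside the two new bonds, C7-N2 drops to a single bond, C1-C6 drops to a single bond, C9-C3 drops to a single bond, and C6-C9 rises to a double bond. The ring diene `Cl[C:6]1=[CH:1]C[CH:3]=[CH:9]1` supplies C1 and C3, the imine `CC/[CH:7]=[N:2]/C` supplies C7 and N2, and the reacting atoms form a ring of six atoms at the transition state. The chlorine on C6 and the methyl group on N2 recur in every member, and the same atom labels serve all four.

What differs is the group on C7: ethyl in the member above, propyl in `CCC/[CH:7]=[N:2]/C`, cyclopropyl in `C/[N:2]=[CH:7]/C1CC1` and 3-furyl in `C/[N:2]=[CH:7]/c1ccoc1`. That group sits directly on a reacting atom, at the carbon end of C7-N2. As drawn, the members fall into two pairs: ethyl and propyl are open carbon chains, whereas cyclopropyl and 3-furyl are rings, the first of three carbons, the second of four carbons and one oxygen.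

How high is the barrier in each pair, and how wide is the spread across the series? For the energies that answer this, unless the sentence names something else, read every energy as electronic energy at ωB97M-V/def2-TZVP on geometries from B3LYP-D3(BJ)/def2-SVP in the gas phase and every barrier as measured from the separated molecules. Within the open chains, the calculation finds that the barrier in electronic energy above the separated molecules at ωB97M-V/def2-TZVP//B3LYP-D3(BJ)/def2-SVP in the gas phase for the ethyl member, 23.9 kcal/mol, and that for the propyl member, 23.4 kcal/mol, are about the same. In the pair of rings, the barrier in electronic energy above the separated molecules at ωB97M-V/def2-TZVP//B3LYP-D3(BJ)/def2-SVP in the gas phase for the 3-furyl member, 22.9 kcal/mol, is lower than that for the cyclopropyl member, 24.1 kcal/mol. Across all four members the computed barriers span a range of 1.2 kcal/mol between the lowest and the highest value of the barrier in electronic energy above the separated molecules at ωB97M-V/def2-TZVP//B3LYP-D3(BJ)/def2-SVP in the gas phase in the series.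

Does the reaction energy change from member to member along with the barrier? Among the open chains the calculation arrives at a reaction energy of -18.6 kcal/mol in electronic energy between the separate, relaxed molecules of the two sides at ωB97M-V/def2-TZVP//B3LYP-D3(BJ)/def2-SVP in the gas phase for the ethyl member and a reaction energy of -19.0 kcal/mol in electronic energy between the separate, relaxed molecules of the two sides at ωB97M-V/def2-TZVP//B3LYP-D3(BJ)/def2-SVP in the gas phase for the propyl member. The ring groups come out with a reaction energy of -17.7 kcal/mol in electronic energy between the separate, relaxed molecules of the two sides at ωB97M-V/def2-TZVP//B3LYP-D3(BJ)/def2-SVP in the gas phase for the cyclopropyl member and a reaction energy of -17.5 kcal/mol in electronic energy between the separate, relaxed molecules of the two sides at ωB97M-V/def2-TZVP//B3LYP-D3(BJ)/def2-SVP in the gas phase for the 3-furyl member.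

A further question concerns the transition state itself: how far have the two forming bonds come, and how evenly? For this, charges are IAO charges and bond orders are Wiberg bond orders in the IAO basis, at B3LYP-D3(BJ)/def2-SVP. The transition state is central in all four members. For the open chains, on average the two forming bonds stand at 43% of their change in bond order at the transition state of the ethyl member, and on average the two forming bonds stand at 43% of their change in bond order at the transition state of the propyl member. For the ring groups, on average the two forming bonds stand at 45% of their change in bond order at the transition state of the cyclopropyl member, and on average the two forming bonds stand at 45% of their change in bond order at the transition state of the 3-furyl member. The evenness of the two bonds enters as a synchronicity of 0.91 at the transition state of the ethyl member and a synchronicity of 0.91 at the transition state of the propyl member. The ring groups show a synchronicity of 0.97 at the transition state of the cyclopropyl member and a synchronicity of 0.94 at the transition state of the 3-furyl member. In the one case with a verdict on the pair of bonds, at the transition state of the cyclopropyl member, C1-C7 and C3-N2 are about equally far along.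

What charge does the imine nitrogen carry at that point in each member? The optimised structures of the open chains show N2 with a charge of -0.31 e at the transition state of the ethyl member and N2 with a charge of -0.31 e at the transition state of the propyl member. Those of the ring groups show N2 with a charge of -0.30 e at the transition state of the cyclopropyl member and N2 with a charge of -0.29 e at the transition state of the 3-furyl member.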